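Take the structures as drawn: `c1ccc(S/[CH:7]=[CH:3]/[CH:8]=[CH2:5])cc1.FC[CH:1]=[O:4]>>FC[C@H:1]1[C@H:7](Sc2ccccc2)[CH:3]=[CH:8][CH2:5][O:4]1`. On the left, C7 sits at one end of the four-carbon chain and carries the phenylthio group through its sulfur atom. C5 at the other end is a plain methylene end, and C3 and C8 between them each carry one hydrogen. In the second molecule, C1 bears one hydrogen and a fluoromethyl group, and O4 is the carbonyl oxygen on C1.

As drawn, from left to right, this step is a hetero-Diels-Alder reaction of a diene with a heterodienophile.

Which bonds change on the way to the product? C7-C1 and C5-O4 are the two new bonds, and they close a six-membered ring that holds O4. C1-O4 drops to a single bond, C7-C3 and C8-C5 each drop to a single bond, and C3-C8 rises to a double bond. In the product, the phenylthio group on C7 stands next to the fluoromethyl group on C1.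

Where was the saddle point of this step located? It and the minima on both sides were optimised at B3LYP-D3(BJ)/def2-SVP in the gas phase, and at that saddle point the reacting atoms form a ring of six atoms, with the shape exo. Every other level here is a single point on those geometries. How high is the barrier at the geometry's own level? What does each other level give? How large is each shift?

The reference value comes first. Unless the sentence names something else, read every energy as electronic energy at B3LYP-D3(BJ)/def2-SVP in the gas phase and every barrier as measured from the separated molecules. The step has to pass a barrier that comes to 17.7 kcal/mol in electronic energy above the separated molecules at B3LYP-D3(BJ)/def2-SVP in the gas phase.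

Now the other levels, beginning with two that share one basis set. The first of this pair gives a barrier that comes to 25.7 kcal/mol in electronic energy above the separated molecules at B3LYP/6-31G(d)//B3LYP-D3(BJ)/def2-SVP in the gas phase. The second of the pair gives a barrier that comes to 17.2 kcal/mol in electronic energy above the separated molecules at B3LYP-D3(BJ)/6-31G(d)//B3LYP-D3(BJ)/def2-SVP in the gas phase. A third single point changes only the basis set of the geometry's own level, and it gives a barrier that comes to 23.4 kcal/mol in electronic energy above the separated molecules at B3LYP-D3(BJ)/def2-TZVP//B3LYP-D3(BJ)/def2-SVP in the gas phase. Another functional with its own basis set gives a barrier that comes to 23.1 kcal/mol in electronic energy above the separated molecules at M06-2X/6-311+G(d,p)//B3LYP-D3(BJ)/def2-SVP in the gas phase. The last functional brings a barrier that comes to 24.9 kcal/mol in electronic energy above the separated molecules at ωB97M-V/def2-TZVP//B3LYP-D3(BJ)/def2-SVP in the gas phase.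

What about the whole step, from the two molecules to the ring? The reference here is a reaction energy of -28.1 kcal/mol in electronic energy between the separate, relaxed molecules of the two sides at B3LYP-D3(BJ)/def2-SVP in the gas phase. The pair with the shared basis set gives a reaction energy of -17.2 kcal/mol in electronic energy between the separate, relaxed molecules of the two sides at B3LYP/6-31G(d)//B3LYP-D3(BJ)/def2-SVP in the gas phase and a reaction energy of -28.0 kcal/mol in electronic energy between the separate, relaxed molecules of the two sides at B3LYP-D3(BJ)/6-31G(d)//B3LYP-D3(BJ)/def2-SVP in the gas phase. The third single point gives a reaction energy of -18.7 kcal/mol in electronic energy between the separate, relaxed molecules of the two sides at B3LYP-D3(BJ)/def2-TZVP//B3LYP-D3(BJ)/def2-SVP in the gas phase. The remaining two levels give a reaction energy of -29.0 kcal/mol in electronic energy between the separate, relaxed molecules of the two sides at M06-2X/6-311+G(d,p)//B3LYP-D3(BJ)/def2-SVP in the gas phase and a reaction energy of -26.7 kcal/mol in electronic energy between the separate, relaxed molecules of the two sides at ωB97M-V/def2-TZVP//B3LYP-D3(BJ)/def2-SVP in the gas phase.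

That leaves the shift of each barrier against the reference, level by level in the same sequence. For the first of the pair, in electronic energy in the gas phase, the change from B3LYP-D3(BJ)/def2-SVP to B3LYP/6-31G(d)//B3LYP-D3(BJ)/def2-SVP raises the barrier, counted from the separated molecules, by 8.0 kcal/mol. For the second of the pair, in electronic energy in the gas phase, the change from B3LYP-D3(BJ)/def2-SVP to B3LYP-D3(BJ)/6-31G(d)//B3LYP-D3(BJ)/def2-SVP moves the barrier, counted from the separated molecules, by 0.5 kcal/mol: the two values count as about the same. For the third single point, in electronic energy in the gas phase, the change from B3LYP-D3(BJ)/def2-SVP to B3LYP-D3(BJ)/def2-TZVP//B3LYP-D3(BJ)/def2-SVP raises the barrier, counted from the separated molecules, by 5.7 kcal/mol. For the next functional, in electronic energy in the gas phase, the change from B3LYP-D3(BJ)/def2-SVP to M06-2X/6-311+G(d,p)//B3LYP-D3(BJ)/def2-SVP raises the barrier, counted from the separated molecules, by 5.4 kcal/mol. For the last one, in electronic energy in the gas phase, the change from B3LYP-D3(BJ)/def2-SVP to ωB97M-V/def2-TZVP//B3LYP-D3(BJ)/def2-SVP raises the barrier, counted from the separated molecules, by 7.2 kcal/mol.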